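`C1COC(/[CH:5]=[S+:3]/[O-:9])O1.FC(F)(F)[C:7]#[CH:2]>>FC(F)(F)[C:7]1=[CH:2][O:9][S:3][C@H:5]1C1OCCO1`

`CC(C)/[CH:5]=[S+:3]/[O-:9].FC(F)(F)[C:7]#[CH:2]>>CC(C)[C@H:5]1[S:3][O:9][CH:2]=[C:7]1C(F)(F)F`

Taken from left to right as drawn, the one reaction is a 1,3-dipolar cycloaddition of a sulfine (a thiocarbonyl oxide) to an alkyne and so is the other.

Same in both reactions: the alkyne partner, with its trifluoromethyl group on C7 and a hydrogen on C2, and the sulfine unit, where C5 is double-bonded to S3 and S3 carries O9. The left-hand side of each is those two separate molecules. The right-hand side of each is one molecule with a five-membered ring, running C5, S3, O9, C2, C7 and closing on C5. Two bonds are new on the right, in the 1,3-dioxolan-2-yl member and the isopropyl member alike: C5-C7 and O9-C2. No bond between two atoms is gone altogether. C5-S3 drops to a single bond, and C7-C2 is drawn triple on the left and double on the right. S3 has a formal positive charge and O9 a formal negative charge on the left; on the right, neither atom is charged. The one changed group is the substituent on C5: a 1,3-dioxolan-2-yl ring in one member, bonded through the carbon between its two oxygens, and an isopropyl group in the other, bonded through its central carbon. On both sides of both reactions it sits directly on C5, an atom whose bonds change; on the right it hangs off the new ring at that atom.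

At neither level is a structure relaxed again: reactants and products stand as optimised at B3LYP-D3(BJ)/def2-SVP; one definition serves both members: right-hand side less left-hand side, taken between the separate, relaxed molecules of the two sides; only the level changes; the reaction energies stay electronic and in the gas phase; reaction energies are ranked with their signs, the more negative being the lower, and not ranked at 1.0 kcal/mol or less apart.

For the reaction energy at B3LYP-D3(BJ)/def2-SVP the calculation returns -78.1 kcal/mol for the 1,3-dioxolan-2-yl member and -75.5 kcal/mol for the isopropyl member; the 1,3-dioxolan-2-yl member's reaction energy is the lower of the two, by 2.6 kcal/mol.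

The reaction energies at ωB97M-V/def2-TZVP are -64.2 kcal/mol (the 1,3-dioxolan-2-yl member) and -61.2 kcal/mol (the isopropyl member); the difference comes to 3.0 kcal/mol, and the lower value belongs to the 1,3-dioxolan-2-yl member.

The isopropyl member's reaction energy less the 1,3-dioxolan-2-yl member's equals the energy of an exchange on paper, in which the isopropyl member's reaction runs forwards and the 1,3-dioxolan-2-yl member's backwards.

As the level changes, the 1,3-dioxolan-2-yl member's reaction energy shifts by +13.9 kcal/mol, the isopropyl member's by +14.3 kcal/mol; the difference was +2.6 kcal/mol and becomes +3.0 kcal/mol: a change of 0.4 kcal/mol.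

In this class, where 566 pairs of 461 reactions are counted, a reaction energy shifts by 11.6 kcal/mol in the median, a difference by 0.6 kcal/mol (sizes only); eight in ten differences change by 1.8 kcal/mol at most; 435 pairs can be ranked at B3LYP-D3(BJ)/def2-SVP, and at ωB97M-V/def2-TZVP the ranking is unchanged in 374, reversed in none and lost, as too close, in 61; that count includes this pair.

For a pair of the class that was not counted, take the difference as it stands at B3LYP-D3(BJ)/def2-SVP and use that value at ωB97M-V/def2-TZVP: eight pairs out of ten stay within 1.8 kcal/mol; the ranking is kept in 374 of 435 ranked pairs; single reaction energies are shifted at least twice as much, 11.6 kcal/mol against 0.6 kcal/mol in the median; whether either level is right in itself, these counts do not say.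

The rule, applied to this pair, misses by 0.4 kcal/mol, within the 1.8 kcal/mol allowed; and the 1,3-dioxolan-2-yl member keeps the lower reaction energy from B3LYP-D3(BJ)/def2-SVP to ωB97M-V/def2-TZVP.

How often such an estimate holds was counted on some computed cases of the class; for further cases it may hold less often.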